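`O[CH:2]=[CH2:9].C=[C:8]1N[CH:6]1[CH3:4]`

Notes to self on this one. Bonds to be made: C9-H4 forms and C2-C8 forms. Bonds to be given up: C4-H4 breaks and C8-C6 breaks. Alongside these, C6-C4 rises to a double bond and C2-C9 drops to a single bond.

The structures. One partner is `O[CH:2]=[CH2:9]`, a vinyl alcohol: C2 carries the hydroxyl group and is doubly bonded to the methylene end C9. The other is `C=[C:8]1N[CH:6]1[CH3:4]`, a three-membered ring made of C8, nitrogen and C6. C8 carries an exocyclic methylene group, and C6 carries the methyl group C4, one of whose hydrogens is H4. The product is `C=[C:8](N[CH:6]=[CH2:4])[CH:2](O)[CH3:9]`. The small ring is gone there. Nitrogen still holds both C8 and C6, C8 is now joined to C2, and the former H4 sits on C9, which has become a methyl group. C6 and C4 end as a vinyl group on nitrogen.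

Tracing the reacting atoms round gives C9, H4, C4, C6, C8, C2 and back to C9, so the reacting atoms form a ring of six atoms at the transition state.

Questions I want answered while walking the path. Where along the path does the transition state lie? Does the path have a resting place on the way? How far along are the hydrogen transfer and the new carbon-carbon bond at the top? How high is the top?

Conventions to fix now: charges are IAO charges and bond orders are Wiberg bond orders in the IAO basis. For the energies, what follows is electronic energy at B3LYP-D3(BJ)/def2-SVP in the gas phase wherever nothing else is named, with each barrier counted from the complex of the two partners.

Walking from the reactant end, the thing to look at is where H4 stands between C4 and C9, and how long the ring bond has become against the gap between C2 and C8. In the calculation, 24% into the stretch of the path in which the bonds change, the electronic energy at B3LYP-D3(BJ)/def2-SVP in the gas phase stands at 48.1 kcal/mol above the complex of the two partners; C9-H4 is 1.69 Å long (bond order 0.11), C2-C8 is 2.25 Å long (0.17), C4-H4 is 1.10 Å long (0.82), C8-C6 is 1.64 Å long (0.85).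

Next, the location of the top. On the computed path, the transition state comes at 45% of the stretch of the path in which the bonds change. By the bond orders, judged by how far the bond changes have come, the transition state is central. As for the changing bonds there, at the transition state, C9-H4, C2-C8 and C4-H4 are about equally far along.

The midpoints of the four bonds are worth keeping as a set. For the hydrogen, C4-H4 reaches half of its change at 46% of the stretch of the path in which the bonds change, and C9-H4 reaches half of its change at 47% of that stretch. For the carbon skeleton, C2-C8 reaches half of its change at 48% of that stretch, and C8-C6 reaches half of its change at 48% of that stretch.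

On the question of a resting place, the path runs in one stage.

Now the height. The optimised saddle point stands for a barrier of 61.2 kcal/mol in electronic energy above the complex of the two partners at B3LYP-D3(BJ)/def2-SVP in the gas phase. A single-point energy on the same geometry yields a barrier of 68.7 kcal/mol in electronic energy above the complex of the two partners at ωB97M-V/def2-TZVP//B3LYP-D3(BJ)/def2-SVP in the gas phase.

Finally the product end. What to check in the molecule there is whether H4 has settled on C9, what the distance between C8 and C6 has become, and what length the new bond from C2 to C8 still has. Close to the end of the walk, 98% into the stretch of the path in which the bonds change, the electronic energy at B3LYP-D3(BJ)/def2-SVP in the gas phase stands at 7.4 kcal/mol above the complex of the two partners; C9-H4 is 1.09 Å long (bond order 0.91), C2-C8 is 1.69 Å long (0.92), C4-H4 is 1.86 Å long (0.04), C8-C6 is 2.11 Å long (0.06).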